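In `FC(F)(F)O[C@H:9]1[CH2:10][C@H:5]2[CH:1]=[CH:11][C@@H:8]1[CH:7]=[CH:3]2>>FC(F)(F)O[CH:9]=[CH2:10].[cH:5]1[cH:1][cH:11][cH:8][cH:7][cH:3]1`, the one substituent of the reactant, a trifluoromethoxy group, sits through its oxygen on C9, and C9 also bears one hydrogen. Next to C9 stands C10, an unsubstituted methylene carbon. The step drawn here, read from left to right, is a retro-Diels-Alder loss of an alkene from a bicyclooctadiene to an arene.

C5 and C8 are the two bridgeheads of the reactant, and each bears one hydrogen. Three two-carbon bridges join them. The saturated bridge runs from C5 through C10 and C9 to C8. One alkene bridge runs from C5 through C1 and C11 to C8, and the other runs from C5 through C3 and C7 to C8. Each of these four alkene carbons bears one hydrogen and no substituent. The two alkene bridges and the two bridgeheads make up a six-membered ring of C5, C1, C11, C8, C7 and C3, in which the double bonds C1-C11 and C7-C3 stand opposite each other. C5, C8 and C9 are drawn as three stereocentres.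

The two bonds that tie the saturated bridge to this ring are unlike as drawn. C8-C9 ends at the carbon with the oxygen, and C5-C10 ends at the methylene carbon. Both of these bonds break, and C9-C10 rises to a double bond. The departing alkene is trifluoromethyl vinyl ether, in which C9 bears the trifluoromethoxy group and one hydrogen, and C10 is a terminal methylene end. The six-membered ring is now the ring of benzene, with one hydrogen on each carbon and no stereocentre left in either product.

Both barriers count from the reactant at its lowest located minimum, at B3LYP-D3(BJ)/def2-SVP, with geometries and harmonic frequencies of that level, as an ideal gas at 298.15 K and 1 atm; in this class one molecule passes through the saddle point. A Gibbs free energy of activation adds to the electronic barrier the changes in zero-point energy, thermal enthalpy and, times minus the temperature, entropy. The barrier goes from 32.8 kcal/mol in electronic energy to 30.6 kcal/mol in free energy: by -2.2 kcal/mol. 113 reactions counted for the class: a median correction of -3.0 kcal/mol, four in five between -3.4 kcal/mol and -2.7 kcal/mol; here it lies over that range. What to try on a further reaction of the class: take off 3.0 kcal/mol, allow a margin of 0.4 kcal/mol; at least four cases in five stayed inside that. For this reaction the median correction gives 29.8 kcal/mol, the computed barrier 30.6 kcal/mol: a gap of 0.8 kcal/mol, outside the margin.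

How often such an estimate holds was counted on some computed cases of the class; for further cases it may hold less often.

With the geometries unchanged, a better level, ωB97M-V/def2-TZVP, gives this step an electronic barrier of 39.9 kcal/mol.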